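Question: how high is the barrier of the step below at each of several levels of theory, when the energies all rest on geometries optimised at a single level?

In `N#C[C:2]1=[CH:6]C[CH:3]=[CH:8]1` a cyano group sits on C2, inside a five-membered ring. C2 is bonded to C6 and C8, and a methylene carbon links C6 to C3. In `CN(C)C(=O)[C:7]#[CH:1]` a dimethylamide group sits on C7, and C1 is the alkyne carbon that carries a hydrogen. The carbons that take new bonds are C6 and C3 on the ring and C7 and C1 on the alkyne. The cyano group therefore stands next to a reacting atom, and the dimethylamide group stands directly on one.

The product is `CN(C)C(=O)[C:7]1=[CH:1][C@@H:3]2C[C@H:6]1[C:2](C#N)=[CH:8]2`. Two bonds form, C6-C7 and C3-C1. C2-C8 rises to a double bond, while C6-C2 and C8-C3 each drop to a single bond. C7-C1, a triple bond in the alkyne, is a double bond in the product. At the saddle point the reacting atoms form a ring of six atoms.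

As drawn, from left to right, this step is a Diels-Alder reaction with an alkyne as the dienophile. Turning an acyl group about its bond to the alkyne carbon can give more than one saddle point, and only one of them is given here, so its barrier is not shown to be the lowest; a check of eight reactions of amide, aldehyde, trifluoromethyl ketone and diester alkynes (b3lyp-d3bj with def2-svp, up to five starts each) found two to four, the two lowest about the same in height on six, close on two.

The saddle point and the minima on both sides were optimised at B3LYP-D3(BJ)/def2-SVP, and every other level here is a single point on those geometries. What barrier does each level put on this saddle point? What reaction energy does each give? How far does each single point stand from the level of the geometry?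

For the energies below, the level is B3LYP-D3(BJ)/def2-SVP in the gas phase, the energies are given in electronic energy and a barrier is counted from the separated molecules, unless something else is named. The level of the optimisation itself arrives at a 9.2 kcal/mol barrier above the separated molecules, in electronic energy at B3LYP-D3(BJ)/def2-SVP in the gas phase. The first single point keeps that functional and changes the basis set, and it yields a 12.6 kcal/mol barrier above the separated molecules, in electronic energy at B3LYP-D3(BJ)/def2-TZVP//B3LYP-D3(BJ)/def2-SVP in the gas phase. The next two single points share a second functional and differ in basis set. One of them yields an 11.7 kcal/mol barrier above the separated molecules, in electronic energy at M06-2X/6-31G(d)//B3LYP-D3(BJ)/def2-SVP in the gas phase. Its partner yields a 13.1 kcal/mol barrier above the separated molecules, in electronic energy at M06-2X/6-311+G(d,p)//B3LYP-D3(BJ)/def2-SVP in the gas phase. The remaining single point uses a third functional and comes to a 14.4 kcal/mol barrier above the separated molecules, in electronic energy at ωB97M-V/def2-TZVP//B3LYP-D3(BJ)/def2-SVP in the gas phase.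

Now the energy of the whole step, taken through the levels in the same sequence. The level of the optimisation gives a -38.6 kcal/mol reaction energy between the separate, relaxed molecules of the two sides, in electronic energy at B3LYP-D3(BJ)/def2-SVP in the gas phase. The first single point gives a -31.2 kcal/mol reaction energy between the separate, relaxed molecules of the two sides, in electronic energy at B3LYP-D3(BJ)/def2-TZVP//B3LYP-D3(BJ)/def2-SVP in the gas phase. The second functional comes with a -40.9 kcal/mol reaction energy between the separate, relaxed molecules of the two sides, in electronic energy at M06-2X/6-31G(d)//B3LYP-D3(BJ)/def2-SVP in the gas phase. With its other basis set there is a -36.1 kcal/mol reaction energy between the separate, relaxed molecules of the two sides, in electronic energy at M06-2X/6-311+G(d,p)//B3LYP-D3(BJ)/def2-SVP in the gas phase. The third functional closes the series with a -37.9 kcal/mol reaction energy between the separate, relaxed molecules of the two sides, in electronic energy at ωB97M-V/def2-TZVP//B3LYP-D3(BJ)/def2-SVP in the gas phase.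

That leaves the shifts of the barrier against the level of the geometry. For the change of basis set alone, going from B3LYP-D3(BJ)/def2-SVP to B3LYP-D3(BJ)/def2-TZVP//B3LYP-D3(BJ)/def2-SVP, in electronic energy in the gas phase, raises the barrier, counted from the separated molecules, by 3.4 kcal/mol. With the second functional, going from B3LYP-D3(BJ)/def2-SVP to M06-2X/6-31G(d)//B3LYP-D3(BJ)/def2-SVP, in electronic energy in the gas phase, raises the barrier, counted from the separated molecules, by 2.5 kcal/mol. For its other basis set, going from B3LYP-D3(BJ)/def2-SVP to M06-2X/6-311+G(d,p)//B3LYP-D3(BJ)/def2-SVP, in electronic energy in the gas phase, raises the barrier, counted from the separated molecules, by 3.9 kcal/mol. Finally, going from B3LYP-D3(BJ)/def2-SVP to ωB97M-V/def2-TZVP//B3LYP-D3(BJ)/def2-SVP, in electronic energy in the gas phase, raises the barrier, counted from the separated molecules, by 5.2 kcal/mol.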